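`C[C:3]1(C)[C:1](=O)[O:5][C@@H:4]1C1CCC1`

Two methyl groups sit on C3, and C4 carries one hydrogen and a cyclobutyl group. C1 bears the carbonyl oxygen, and O5 joins C1 to C4. C3 is bonded to both C1 and C4, which closes the lactone ring. A reader working from the drawing has four atoms to follow, and the substituents stand on two of them. The reaction as drawn is `C[C:3]1(C)[C:1](=O)[O:5][C@@H:4]1C1CCC1>>C[C:3](C)=[C:1]=O.C1CC([CH:4]=[O:5])C1`.

As drawn, from left to right, this step is a [2+2] cycloreversion of a beta-lactone to a ketene and a carbonyl compound.

The drawing fixes the bookkeeping. C3-C4 and O5-C1 break, C3-C1 rises to a double bond in the ketene `C[C:3](C)=[C:1]=O`, and C4-O5 rises to a double bond in the aldehyde `[O:5]=[CH:4]C1CCC1`. The two methyl groups stay on C3 and so leave with the ketene, while the cyclobutyl group stays on C4 and leaves with the aldehyde. The carbonyl oxygen remains on C1 throughout.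

What the drawing leaves open is how the two breaking bonds divide the change between them, how high the path goes, and where its highest point lies. The forecaster reasoned from the structures alone. The forecaster reasoned that C3-C4 would stretch first as a single bond between a quaternary and a tertiary carbon. The forecaster thought that O5-C1 would lag as an ester-type bond still partly conjugated with the carbonyl. It expected that bond to break as the ketene formed. The forecaster expected one barrier and no discrete intermediate, since the second bond should go without a further barrier once the first was lost. The forecaster reasoned that a four-membered ring with a heteroatom would still need energy to open. The forecaster judged that the transition state would be central.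

These questions can now be put to the calculated path. For the profile that comes next, energies are given in electronic energy at B3LYP-D3(BJ)/def2-SVP in the gas phase, unless something else is named, and a barrier is counted from the minimum at the reactant end of the path. For the bonds, by bond order is meant the Wiberg bond order in the IAO basis.

The place to look is the pair of ring bonds C3-C4 and O5-C1, and the reading starts near the beginning of the stretch in which they change. 3% into the stretch of the path in which the bonds change, the electronic energy at B3LYP-D3(BJ)/def2-SVP in the gas phase stands at 17.3 kcal/mol above the minimum at the reactant end of the path; C3-C4 is 1.61 Å long (bond order 0.91), O5-C1 is 1.38 Å long (0.99).

How high does the path go? The calculation finds a barrier in electronic energy above the minimum at the reactant end of the path at B3LYP-D3(BJ)/def2-SVP in the gas phase that comes to 57.0 kcal/mol. Beside it stands a barrier in electronic energy above the minimum at the reactant end of the path at ωB97M-V/def2-TZVP//B3LYP-D3(BJ)/def2-SVP in the gas phase that comes to 62.1 kcal/mol. For the height of the pass, the blind forecast of 35.0 kcal/mol for the barrier in electronic energy above the minimum at the reactant end of the path at B3LYP-D3(BJ)/def2-SVP in the gas phase was 22.0 kcal/mol too low.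

Where along the stretch does the transition state stand? The transition state lies at 72% of the stretch of the path in which the bonds change. The blind forecast that the transition state would be central does not hold: judged by how far the bond changes have come, the transition state is late.

Do the two ring bonds go at once or in turn? The molecule at the saddle point is the place to ask. C3-C4 and O5-C1 are about equally far along at the transition state. The next thing to compare is where each bond passes the middle of its own change. C3-C4 reaches half of its change at 60% of the stretch of the path in which the bonds change. In the same way, O5-C1 reaches half of its change at 64% of that stretch. The blind forecast that C3-C4 would change before O5-C1 along the path stays open: the calculation does not settle it.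

The form of the profile remains to be taken up. On that question, the forecast that the path would run in one stage holds: the path runs in one stage.

One further point remains to be read, at the far edge of the stretch, and the two ring bonds are again the thing to look at there. 100% into the stretch of the path in which the bonds change, the electronic energy at B3LYP-D3(BJ)/def2-SVP in the gas phase stands at 44.5 kcal/mol above the minimum at the reactant end of the path; C3-C4 is 2.57 Å long (bond order 0.05), O5-C1 is 2.33 Å long (0.05). The point at 100% of that stretch is not the path's end: its energy stands 14.7 kcal/mol above the minimum at the product end of the path. The step as a whole has a reaction energy in electronic energy between the minima at the two ends of the path at B3LYP-D3(BJ)/def2-SVP in the gas phase that comes to 29.8 kcal/mol.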